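`Clc1cccc([CH2:9]/[CH:3]=[CH:11]\[CH:1]=[CH:4]/[CH:8]=[CH2:7])c1`

As drawn, C9 carries the chlorophenyl ring, with the chlorine meta to C9 on that ring, and it also carries the hydrogen H9. C9 is joined to C3, where a chain of three double bonds begins: C3-C11, C1-C4 and C8-C7. The chain stops at C7, a terminal methylene end. Drawn in full, the step is `Clc1cccc([CH2:9]/[CH:3]=[CH:11]\[CH:1]=[CH:4]/[CH:8]=[CH2:7])c1>>Clc1cccc(/[CH:9]=[CH:3]/[CH:11]=[CH:1]\[CH:4]=[CH:8]/[CH3:7])c1`. As drawn, from left to right, this step is a [1,7]-sigmatropic hydrogen shift. H9-C9 breaks and H9-C7 forms. Along the chain, C9-C3, C11-C1 and C4-C8 each rise to a double bond, while C3-C11, C1-C4 and C8-C7 each drop to a single bond.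

From the structures alone, the groups at the two ends should matter. The forecaster reasoned that the benzylic bond at C9 would be weakened already. It reasoned that the chlorophenyl ring should stabilise the transition state at that terminus. The forecaster expected a barrier somewhat lowered by this benzylic activation. On the product side, the new double bond at C9 would bring the triene into conjugation with the ring. The chain should also exchange a terminal alkene for an internal one. The forecaster reasoned that both effects would push the reaction downhill. The cis geometry of the product was thought to offset part of this.

How high the climb is and where the step ends are questions for the calculation. What follows is electronic energy at ωB97M-V/def2-TZVP on geometries from B3LYP-D3(BJ)/def2-SVP in the gas phase wherever nothing else is named, with each barrier counted from the reactant at its lowest located minimum. The saddle point comes with a 25.0 kcal/mol barrier in electronic energy above the reactant at its lowest located minimum at ωB97M-V/def2-TZVP//B3LYP-D3(BJ)/def2-SVP in the gas phase. On the height of the climb, the blind forecast of 23.0 kcal/mol for the barrier in electronic energy above the reactant at its lowest located minimum at ωB97M-V/def2-TZVP//B3LYP-D3(BJ)/def2-SVP in the gas phase was 2.0 kcal/mol too low, which counts as a hit.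

The same three stationary structures can be taken through several functionals. With the saddle point and the minima on both sides kept as optimised at B3LYP-D3(BJ)/def2-SVP, the barrier in electronic energy above the reactant at its lowest located minimum in the gas phase comes to 18.2 kcal/mol at B3LYP-D3(BJ)/def2-SVP, 22.9 kcal/mol at M06-2X/6-311+G(d,p), 16.3 kcal/mol at PBE0-D3(BJ)/def2-SVP, 22.9 kcal/mol at ωB97X-D/def2-TZVP and 25.0 kcal/mol at ωB97M-V/def2-TZVP. Taken one at a time, in electronic energy in the gas phase, the change from B3LYP-D3(BJ)/def2-SVP to M06-2X/6-311+G(d,p)//B3LYP-D3(BJ)/def2-SVP raises the barrier, counted from the reactant at its lowest located minimum, by 4.7 kcal/mol. Next, in electronic energy in the gas phase, the change from B3LYP-D3(BJ)/def2-SVP to PBE0-D3(BJ)/def2-SVP//B3LYP-D3(BJ)/def2-SVP lowers the barrier, counted from the reactant at its lowest located minimum, by 1.8 kcal/mol. Finally, in electronic energy in the gas phase, the change from B3LYP-D3(BJ)/def2-SVP to ωB97X-D/def2-TZVP//B3LYP-D3(BJ)/def2-SVP raises the barrier, counted from the reactant at its lowest located minimum, by 4.7 kcal/mol.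

There remains the place where the step leads. The path ends with a -4.8 kcal/mol reaction energy in electronic energy between the minima at the two ends of the path at ωB97M-V/def2-TZVP//B3LYP-D3(BJ)/def2-SVP in the gas phase. The same minima give a -7.7 kcal/mol reaction energy in electronic energy between the minima at the two ends of the path at B3LYP-D3(BJ)/def2-SVP in the gas phase. The separate molecules give a -4.7 kcal/mol reaction energy in electronic energy between the separate, relaxed molecules of the two sides at ωB97M-V/def2-TZVP//B3LYP-D3(BJ)/def2-SVP in the gas phase. The blind forecast of -10.0 kcal/mol for the reaction energy in electronic energy between the separate, relaxed molecules of the two sides at ωB97M-V/def2-TZVP//B3LYP-D3(BJ)/def2-SVP in the gas phase was 5.3 kcal/mol too low.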